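Bonds to make and lose, straight off `CC(=O)[N-:8][N+:7](C)=[CH2:9].C=CC[CH:2]=[CH2:3]>>C=CC[C@H:2]1[CH2:9][N:7](C)[N:8](C(C)=O)[CH2:3]1`: C9-C2 and N8-C3 form, C9-N7 drops to a single bond, and C2-C3 drops to a single bond. As drawn, from left to right, this step is a 1,3-dipolar cycloaddition of an azomethine imine to an alkene.

Left side first, the azomethine imine `CC(=O)[N-:8][N+:7](C)=[CH2:9]`, with a reacting chain of three atoms: N8, N7, C9. N8 carries the formal negative charge and an acetyl group. N7 is joined to N8 by a single bond, carries the formal positive charge and a methyl group, and is double-bonded to C9. C9 is a methylene end, with two hydrogens. Its partner is the diene `C=CC[CH:2]=[CH2:3]`, two terminal double bonds with one methylene carbon between them. The double bond that reacts as drawn is the one between C2 and C3. C3 is a methylene end; C2 has one hydrogen and the allyl group.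

Right side: `C=CC[C@H:2]1[CH2:9][N:7](C)[N:8](C(C)=O)[CH2:3]1` is a neutral molecule built on a five-membered ring with two adjacent nitrogens. In it, C2 is bonded to both C9 and C3, still bears the allyl group, and is drawn with one defined configuration. N8 now has C3 as a neighbour, and N7 has C9 through a single bond.

Reaction energies are differences between the separate, relaxed molecules of the two sides; electronic energies in the gas phase are used throughout; both levels are run on one set of geometries, from B3LYP-D3(BJ)/def2-SVP. The reaction energy of this step is -47.6 kcal/mol at M06-2X/def2-TZVP, -49.8 kcal/mol at ωB97M-V/def2-TZVP: the reaction energy shifts by -2.2 kcal/mol. Over 238 counted steps of this class, the shift has a median of -2.9 kcal/mol, eight of ten from -3.4 kcal/mol to -2.3 kcal/mol; among those counted, this step lies over that span. On a further step of the class, the estimate of the reaction energy at ωB97M-V/def2-TZVP is the value at M06-2X/def2-TZVP less 2.9 kcal/mol; 0.6 kcal/mol is the margin, as far as that span reaches from the median; that margin is on the change of level alone. On this step: -47.6 kcal/mol less 2.9 kcal/mol gives -50.5 kcal/mol, where ωB97M-V/def2-TZVP gives -49.8 kcal/mol; the difference, 0.7 kcal/mol, is outside the margin.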